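I begin with the groups on the drawn atoms. The reaction is `CO[C:8]([CH:7]=[CH2:3])=[CH2:6].O=[N+]([O-])[C:2]1=[CH:5]CCC1>>CO[C:8]1=[CH:7][CH2:3][C@:2]2([N+](=O)[O-])CCC[C@@H:5]2[CH2:6]1`. A methoxy group stands on C8. C8 is an inner carbon of the chain C6, C8, C7, C3, which has a double bond at each end. A nitro group stands on C2. C2 carries the double bond to C5, and both carbons belong to a five-membered ring. C6 and C3 are the open ends of the chain, and each must find a ring carbon.

Now I write down the changes. C3-C2 forms. C6-C5 forms. C2-C5 drops to a single bond. C3-C7 drops to a single bond, and so does C8-C6. C7-C8 rises to a double bond. The product therefore holds a new six-membered ring fused to the old five-membered ring, with the nitro group still on C2.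

As drawn, from left to right, this step is a Diels-Alder reaction.

The group on the reacting carbon of the ring sits under the diene's two inner atoms, and the ring that holds the reacting double bond points away from them.

I have one saddle point, so I ask what its height is. Which kind of energy do I quote? From which zero do I count? I take these questions one at a time.

For what comes, the level is ωB97M-V/def2-TZVP//B3LYP-D3(BJ)/def2-SVP in the gas phase, the energies are given in electronic energy and a barrier is counted from the separated molecules, unless something else is named. My starting value is a 14.4 kcal/mol barrier in electronic energy above the separated molecules at ωB97M-V/def2-TZVP//B3LYP-D3(BJ)/def2-SVP in the gas phase.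

I move one kind of energy at a time. Zero-point energy comes next, and I write a 16.1 kcal/mol barrier in electronic energy with zero-point energy above the separated molecules at ωB97M-V/def2-TZVP//B3LYP-D3(BJ)/def2-SVP in the gas phase. Enthalpy is the following kind, and the calculation places a 15.3 kcal/mol barrier in enthalpy above the separated molecules at ωB97M-V/def2-TZVP//B3LYP-D3(BJ)/def2-SVP in the gas phase. Now I go to free energy, where I note a 30.4 kcal/mol barrier in free energy (harmonic, 1 atm) above the separated molecules at ωB97M-V/def2-TZVP//B3LYP-D3(BJ)/def2-SVP in the gas phase. The low modes are the next choice, and here I have a 30.5 kcal/mol barrier in free energy (low modes after Grimme, 1 atm) above the separated molecules at ωB97M-V/def2-TZVP//B3LYP-D3(BJ)/def2-SVP in the gas phase.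

One choice remains for the free energy. The standard state of a free energy for dissolved molecules is the fixed concentration at which each molecule is counted, in place of a fixed gas pressure. Taking that reference, I write a 28.5 kcal/mol barrier in free energy (harmonic, 1 M) above the separated molecules at ωB97M-V/def2-TZVP//B3LYP-D3(BJ)/def2-SVP in the gas phase. The same reference with the low modes after Grimme yields a 28.6 kcal/mol barrier in free energy (low modes after Grimme, 1 M) above the separated molecules at ωB97M-V/def2-TZVP//B3LYP-D3(BJ)/def2-SVP in the gas phase.

Every count so far began at the separated molecules. The two partners also form a complex, and that is a starting point of its own. From it I get a 14.6 kcal/mol barrier in electronic energy above the complex of the two partners at ωB97M-V/def2-TZVP//B3LYP-D3(BJ)/def2-SVP in the gas phase. The same zero in free energy gives a 17.7 kcal/mol barrier in free energy (low modes after Grimme, 1 atm) above the complex of the two partners at ωB97M-V/def2-TZVP//B3LYP-D3(BJ)/def2-SVP in the gas phase.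

How far apart do the two zeros lie at the level of the geometry? I check that now. Counted from the complex of the two partners the barrier in electronic energy at B3LYP-D3(BJ)/def2-SVP in the gas phase is 2.7 kcal/mol higher than counted from the separated molecules. Keep basis-set superposition in mind: with a double-zeta basis, partners that sit close use each other's basis functions, so the complex and the saddle point both come out a few kcal/mol too low relative to the separated molecules.

Where does the step lead?

The path has a reaction energy of -43.2 kcal/mol in electronic energy between the minima at the two ends of the path at B3LYP-D3(BJ)/def2-SVP in the gas phase.

The step shows a reaction energy of -46.5 kcal/mol in electronic energy between the minima at the two ends of the path at ωB97M-V/def2-TZVP//B3LYP-D3(BJ)/def2-SVP in the gas phase.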